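`c1c2c(c(=O)c([c:2](o2)[O-:1])CCCCc2ccccc2OC)ccc1.[CH3:5][Br:6]`

I need O1-C5 made and C5-Br6 broken, and I write the step down as drawn: `c1c2c(c(=O)c([c:2](o2)[O-:1])CCCCc2ccccc2OC)ccc1.[CH3:5][Br:6]>>c1ccc2c(c(=O)c(CCCCc3ccccc3OC)[c:2]([O:1][CH3:5])o2)c1.[Br-:6]`. The change drawn is a halide displacement at carbon by an aryloxide. I read the substrate. O1 sits on C2 and carries the negative charge. The four-carbon chain and the methoxy-bearing ring hold no reacting atom. I read the bromomethane. C5 bears three hydrogens and Br6. On the right, O1 is bonded to both C2 and C5, and the negative charge stands on the bromide. That fixes the bonds. Now the open questions. How high is the barrier of this one saddle point? Which kind of energy am I quoting? From which zero do I count it? I fix my terms now: the measure is gas-phase electronic energy, from the separate molecules, if nothing else is said. A neural network potential named OrbMol v2 provided the energies and geometries. I begin with the bare electronic energy. The saddle point carries a 7.6 kcal/mol barrier in electronic energy above the separated molecules. Next I go to free energy, where the low modes need a word. Under the treatment after Grimme, each vibration's entropy lies between that of a harmonic oscillator and that of a free rotor, the softer the vibration the closer to the rotor, while zero-point energy and enthalpy stay harmonic. In free energy (Grimme's treatment of low modes, at 298 K and 1 atm), the barrier counted from the isolated molecules lies 13.0 kcal/mol above its value in electronic energy. I write down a 20.6 kcal/mol barrier in free energy above the separate molecules. Now the zero. Two are open to me: the molecules apart, or the two partners held together as one minimum. How far apart do those two lie? Counting from the partners' complex instead of the isolated molecules puts 10.9 kcal/mol on the electronic barrier. I commit to the second count for electronic energy, and it comes to an 18.5 kcal/mol barrier in electronic energy above the partners' complex. I repeat the count for free energy and note a 19.9 kcal/mol barrier in free energy above the complex of both partners. One starting conformer underlies the barrier. The potential mimics ωB97M-V/def2-TZVPD.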